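Ethoxy member: `CCO[C:5]1=[C:6](C(F)(F)F)[N:4](C)[C:8](=[O:3])[C:1]1=O>>CCO[C:5](/[C:6](C(F)(F)F)=[N:4]/C)=[C:1]=O.[C-:8]#[O+:3]`. Acetyl(methyl)amino member: `CC(=O)N(C)[C:5]1=[C:6](C(F)(F)F)[N:4](C)[C:8](=[O:3])[C:1]1=O>>CC(=O)N(C)[C:5](/[C:6](C(F)(F)F)=[N:4]/C)=[C:1]=O.[C-:8]#[O+:3]`. One class holds both reactions shown: taken from left to right as drawn, either one is a loss of carbon monoxide from a pyrrole-2,3-dione to an imidoylketene.

Single change first: the group on C5 is ethoxy in the ethoxy member and acetyl(methyl)amino in the acetyl(methyl)amino member. Ethoxy is bound to C5 through its oxygen; acetyl(methyl)amino is bound through its nitrogen, which also carries a methyl and an acetyl group.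

Left-hand side of each reaction: one molecule, a five-membered ring of C1, C5, C6, N4 and C8. C1 and C8 are carbonyl carbons, with O3 on C8, and C5 and C6 share the ring's carbon-carbon double bond. N4 bears a methyl group, C6 a trifluoromethyl group. Right-hand side of each: two molecules, the open-chain imidoylketene and carbon monoxide, made up of C8 and O3.

Same bond changes in both reactions. N4-C8 and C8-C1 break, so the ring is open and C8 is cut off from the rest. No pair of atoms unbonded on the left is bonded on the right. N4-C6 rises to a double bond, C1-C5 rises to a double bond, and C5-C6 drops to a single bond. C8-O3 is drawn double on the left and triple on the right.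

Where the changed group sits: on C5 on both sides, so directly on an atom whose bonds change. On the left, C5 is the ring atom next to C1 and C6. On the right, C5 is the ketene carbon between C1 and C6.

The reaction energies compared are electronic ones, for the gas phase; a difference of 1.0 kcal/mol or less is too close to call; above that, the lower reaction energy is the more negative or less positive one; structures are not part of the comparison: reactants and products are those optimised at B3LYP-D3(BJ)/def2-SVP for both levels; for both members the reaction energy is taken between the separate, relaxed molecules of the two sides, right-hand side less left-hand side. The ethoxy member has a reaction energy of 34.5 kcal/mol at M06-2X/def2-TZVP, the acetyl(methyl)amino member one of 30.0 kcal/mol: the acetyl(methyl)amino member is lower in reaction energy by 4.5 kcal/mol. For the reaction energy at ωB97M-V/def2-TZVP the calculation returns 35.2 kcal/mol for the ethoxy member and 30.1 kcal/mol for the acetyl(methyl)amino member; the difference comes to 5.1 kcal/mol, and the lower value belongs to the acetyl(methyl)amino member. The difference, the acetyl(methyl)amino member's reaction energy less the ethoxy member's, is what a formal exchange would cost or give: the acetyl(methyl)amino member's reaction forwards together with the ethoxy member's backwards. Between M06-2X/def2-TZVP and ωB97M-V/def2-TZVP the shifts in reaction energy are +0.7 kcal/mol for the ethoxy member, +0.1 kcal/mol for the acetyl(methyl)amino member; the difference between the two changes by 0.6 kcal/mol, from -4.5 kcal/mol to -5.1 kcal/mol. From 158 reactions of this class 252 pairs were formed and counted: signs aside, the median is 0.3 kcal/mol for a reaction energy's shift and 0.3 kcal/mol for a difference's change, and 0.6 kcal/mol bounds the change in eight pairs out of ten; of 190 pairs with a lower member at M06-2X/def2-TZVP, that member is still the lower at ωB97M-V/def2-TZVP in 181, the other one in none, and the call is too close in 9; this pair is one of the pairs counted for the class. For a pair of the class that was not counted, the difference at M06-2X/def2-TZVP is kept as the estimate at ωB97M-V/def2-TZVP, with 0.6 kcal/mol either way covering eight cases out of ten; of the 190 ranked pairs the ranking survives in 181; in this class one reaction energy alone shifts no more than a difference changes: 0.3 kcal/mol against 0.3 kcal/mol in the median; the 0.6 kcal/mol reflects how the differences scatter, not how accurate either level is. This pair: a change of 0.6 kcal/mol in the difference, within the 0.6 kcal/mol that covers eight pairs in ten; the acetyl(methyl)amino member stays the lower member, at M06-2X/def2-TZVP and at ωB97M-V/def2-TZVP.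

How often such an estimate holds was counted on some computed cases of the class; for further cases it may hold less often.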